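`CO[C:1]1=[C:9](OC)[C@H:7]([Si](C)(C)C)[C:4]1=O`

The bonds to be made and broken in this step all lie among C1, C4, C7 and C9, the labelled atoms of `CO[C:1]1=[C:9](OC)[C@H:7]([Si](C)(C)C)[C:4]1=O>>CO[C:1](/[C:9](OC)=[CH:7]/[Si](C)(C)C)=[C:4]=O`. As drawn, from left to right, this step is an electrocyclic ring opening of a cyclobutenone to a vinylketene.

The reactant is built on a ring of four carbon atoms, running C1, C9, C7, C4 and back to C1. C1 and C9 are joined by the ring double bond, and each of the two bears a methoxy group. C4 is the carbonyl carbon: its oxygen is doubly bound, and its two ring bonds go to C1 and C7. C7 is the one saturated carbon of the ring. It bears a hydrogen and a trimethylsilyl group and is drawn as a stereocentre.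

One ring bond has to go: C4-C7 breaks. No new bond joins two atoms that were apart in the reactant. The other three changes are changes of order along the chain that remains: C4-C1 rises to a double bond, C9-C7 rises to a double bond, and C1-C9 drops to a single bond.

The product is an open chain running C4, C1, C9, C7, with the two ends of the broken bond at its two ends. New in it is the ketene unit, in which C4 is doubly bound to both C1 and its oxygen, with the methoxy group still on C1. Also new is the double bond C9-C7, with a methoxy group on C9. C7, a stereocentre in the reactant, is now a doubly bound carbon bearing its hydrogen and the trimethylsilyl group.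

On geometries from B3LYP-D3(BJ)/def2-SVP throughout: electronic energies in the gas phase, with barriers from the reactant at its lowest located minimum. The barrier of this step: 26.0 kcal/mol at B3LYP/def2-SVP; 25.3 kcal/mol at B3LYP-D3(BJ)/def2-SVP; the move, -0.7 kcal/mol. Over 578 steps of the class, computed alike, that change has a median of -0.5 kcal/mol; its middle eight tenths run from -1.3 kcal/mol to +0.1 kcal/mol: this step lies inside that span. A small median move, -0.5 kcal/mol: on a next step of this class computed alike allow for 0.8 kcal/mol around the barrier at B3LYP/def2-SVP with the median added: so near the sum came to the barrier at B3LYP-D3(BJ)/def2-SVP in eight of ten or more of these steps. On this step itself 26.0 kcal/mol with the median added gives 25.5 kcal/mol, 0.2 kcal/mol from the 25.3 kcal/mol at B3LYP-D3(BJ)/def2-SVP: within that allowance.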